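Which bonds have to be made and which bonds change in the step `CC[CH:6]=[N+:9]=[N-:5].NC(=O)[CH:1]=[CH2:8]>>CC[C@@H:6]1[N:9]=[N:5][CH2:8][C@H:1]1C(N)=O`, and what stands at the reacting atoms on each side?

The step drawn here, read from left to right, is a 1,3-dipolar cycloaddition of a diazo compound to an alkene.

Two bonds have to be made: C6-C1, between the diazo carbon and the amide-bearing alkene carbon, and N5-C8, between the terminal nitrogen and the methylene end of the alkene. C6-N9 drops to a single bond, and C1-C8 drops to a single bond. Two molecules stand on the reactant side. One is the diazo compound `CC[CH:6]=[N+:9]=[N-:5]`, an open chain in which C6 carries an ethyl group and one hydrogen, N9 bears a formal positive charge and N5 bears a formal negative charge. The other is acrylamide `[CH2:8]=[CH:1]C(N)=O`, in which C1 carries the amide group and one hydrogen, while C8 carries two hydrogens. One molecule stands on the product side: `CC[C@@H:6]1[N:9]=[N:5][CH2:8][C@H:1]1C(N)=O`, which has no formal charges. Its ring holds five atoms, among them both nitrogens. The ethyl group on C6 and the amide group on C1 stand on neighbouring ring atoms, and C8 is a ring methylene bonded to N5. C6 and C1 are stereocentres in the product, and the drawing specifies the configuration of each.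

In this class two molecules become one; both reaction energies are taken between the separate, relaxed molecules of the two sides, the reactant side's energy being taken off the product side's; geometries, harmonic frequencies and energies are all computed at B3LYP-D3(BJ)/def2-SVP in the gas phase; 298.15 K, every species an ideal gas at 1 atm. This step's reaction energy is -37.0 kcal/mol in electronic energy and -18.0 kcal/mol in free energy: a correction of +19.0 kcal/mol. +15.2 kcal/mol is the entropy term by itself: two freely moving molecules have become one, which trades translation and rotation for vibration; zero-point energy and thermal enthalpy make up the other +3.8 kcal/mol of the correction. Whatever the class, over 22,021 computed steps in which two molecules become one, the largest with 28 non-hydrogen atoms, the corrections have their median at +18.1 kcal/mol; +16.1 kcal/mol to +19.7 kcal/mol holds four in five; without a class to go by, the estimate is the electronic reaction energy plus 18.1 kcal/mol, give or take 2.0 kcal/mol. The margin is too narrow for some kinds of joining, though, whose correction is only about 15 kcal/mol. +18.4 kcal/mol is the median correction of 719 counted steps of this one class; four in five of them lie from +17.2 kcal/mol to +19.5 kcal/mol; this step lies inside that range. Knowing the class sharpens the estimate: add 18.4 kcal/mol to the electronic reaction energy of a further step to reach the one in free energy, margin 1.2 kcal/mol, as far as that range reaches from the median; what the margin covers is the correction's spread, not the error of a reaction energy. For this step the coarser estimate is -18.9 kcal/mol, the computed value -18.0 kcal/mol: 0.9 kcal/mol away, inside the coarser rule's margin of 2.0 kcal/mol. With the class known, -37.0 kcal/mol plus 18.4 kcal/mol comes to -18.6 kcal/mol, which leaves 0.6 kcal/mol to the computed -18.0 kcal/mol, inside the class's margin of 1.2 kcal/mol; the nearer estimate is the class's.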